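`COCC(=O)[N:5]=[S@:3](C)[CH:7]1CCC[CH2:4]1`

Start with what sits around the sulfur. S3 carries a methyl group, a double bond to N5 and a cyclopentyl ring joined through C7. N5 bears an acyl group that ends in a methoxy group. C4, the ring carbon next to C7, holds H4, the hydrogen that will move.

As drawn, the step is `COCC(=O)[N:5]=[S@:3](C)[CH:7]1CCC[CH2:4]1>>COCC(=O)[NH:5][S:3]C.C1C[CH:7]=[CH:4]C1`.

As drawn, from left to right, this step is a syn elimination of a sulfilimine over five centres, the nitrogen taking the beta hydrogen, giving an alkene and a sulfenamide.

Two bonds break, H4-C4 and C7-S3, and one forms, H4-N5, while C4-C7 rises to a double bond.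

What would a chemist make of this from the drawing alone? The forecaster reasoned that the weak, polarized bond between sulfur and nitrogen would make the nitrogen eager to take the proton. The acyl group should temper that basicity somewhat. The forecaster judged that the five-membered cyclic arrangement would be well set up, with the ring hydrogen able to lie syn to sulfur at little torsional cost. Breaking the carbon-sulfur bond at a secondary carbon should also be easier than at a primary one. The forecaster concluded that these features would lower the barrier relative to a plain sulfoxide.

For the overall energy, the forecaster argued that the new nitrogen-hydrogen bond, the new carbon-carbon pi bond and relief in the ring should outweigh the lost carbon-sulfur bond, carbon-hydrogen bond and weak sulfur-nitrogen pi interaction. The forecaster expected the step to be modestly downhill.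

So how high is the climb? Unless something else is named, barriers are counted from the reactant at its lowest located minimum and given in electronic energy, in the gas phase, at ωB97M-V/def2-TZVP//B3LYP-D3(BJ)/def2-SVP. The saddle point comes with a 31.2 kcal/mol barrier above the reactant at its lowest located minimum, in electronic energy at ωB97M-V/def2-TZVP//B3LYP-D3(BJ)/def2-SVP in the gas phase.

The blind forecast of 24.0 kcal/mol for the barrier in electronic energy above the reactant at its lowest located minimum at ωB97M-V/def2-TZVP//B3LYP-D3(BJ)/def2-SVP in the gas phase came out 7.2 kcal/mol too low.

Other levels can be laid over the same structures. Keeping the structures of the saddle point and of the minima on both sides as B3LYP-D3(BJ)/def2-SVP gave them, the barrier in electronic energy above the reactant at its lowest located minimum in the gas phase is 19.6 kcal/mol at B3LYP-D3(BJ)/def2-SVP, 26.7 kcal/mol at M06-2X/6-311+G(d,p), 29.7 kcal/mol at ωB97X-D/def2-TZVP and 31.2 kcal/mol at ωB97M-V/def2-TZVP. Two shifts set this against the level that made the structures. Going from B3LYP-D3(BJ)/def2-SVP to M06-2X/6-311+G(d,p)//B3LYP-D3(BJ)/def2-SVP, in electronic energy in the gas phase, raises the barrier, counted from the reactant at its lowest located minimum, by 7.1 kcal/mol. Likewise, going from B3LYP-D3(BJ)/def2-SVP to ωB97X-D/def2-TZVP//B3LYP-D3(BJ)/def2-SVP, in electronic energy in the gas phase, raises the barrier, counted from the reactant at its lowest located minimum, by 10.1 kcal/mol.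

Where does the step lead? The step has a reaction energy that comes to -14.1 kcal/mol between the minima at the two ends of the path, in electronic energy at B3LYP-D3(BJ)/def2-SVP in the gas phase. It has a reaction energy that comes to -6.8 kcal/mol between the minima at the two ends of the path, in electronic energy at ωB97M-V/def2-TZVP//B3LYP-D3(BJ)/def2-SVP in the gas phase. It also has a reaction energy that comes to -0.3 kcal/mol between the separate, relaxed molecules of the two sides, in electronic energy at ωB97M-V/def2-TZVP//B3LYP-D3(BJ)/def2-SVP in the gas phase.

The blind forecast of -6.0 kcal/mol for the reaction energy in electronic energy between the separate, relaxed molecules of the two sides at ωB97M-V/def2-TZVP//B3LYP-D3(BJ)/def2-SVP in the gas phase came out 5.7 kcal/mol too low.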